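I write the step down: `c1(c(c(O)c(C[C@@H](O)C(=C)CCC2CCCCC2)c(OC[CH:9]=[CH2:5])[c:4]1)C=O)C>>C1C(CCC(=C)[C@@H](Cc2c(O)c(C=O)c([c:4]3c2OC[C@H:9]3[CH2:5])C)O)CCCC1`. One bond has to form: C9-C4. Nothing has to break. C5-C9 is a double bond in the reactant and drops to a single bond in the product. The change drawn is a closure of a five-membered ring by an aryl radical onto an allyl group.

Now the neighbours. C4 is the ring carbon with the open valence, and it carries no hydrogen. One ring neighbour of C4 bears the methyl group. The other ring neighbour bears the ether oxygen. From that oxygen a methylene group leads to C9, so a ring closes. The aldehyde, the hydroxyl group and the long side chain sit elsewhere on the arene. I note them and move on. In the product C5 is a methylene carbon outside the new ring, and it carries the open valence.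

Next, the transition state. How far apart are C9 and C4 there? And how much has the double bond stretched? The transition state has C9-C4 of length 2.35 Å at the saddle and C5-C9 at 1.34 Å at the saddle point. I set that beside the reactant, which has C5-C9 of length 1.32 Å at the reactant end. The product has C9-C4 of length 1.52 Å at the product end of the path and C5-C9 at 1.48 Å at the product end.

So I have the geometry. How large is the barrier, and where does the step land? For the energies, the scale is gas-phase free energy (low modes treated after Grimme, at 298 K and 1 atm), from the minimum at the start of the path. Behind both energies and geometries stands OrbMol v2 (a neural network potential). The calculation gives this ring closure a barrier of 1.6 kcal/mol. For the whole step I write down a reaction energy of -35.1 kcal/mol, from one end of the path to the other. The barrier comes from a single starting conformer. The potential stands in for ωB97M-V with def2-TZVPD.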